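Student: Which bonds change in this step, and at which atoms?

Tutor: Start from the drawing: `[CH:3]#[N+:1][NH-:6].C[C:8](C1CC1)=[CH2:5]>>C[C@@:8]1(C2CC2)[NH:6][N:1]=[CH:3][CH2:5]1`. As drawn, from left to right, this step is a 1,3-dipolar cycloaddition of a nitrile imine to an alkene. In the nitrile imine, C3 carries one hydrogen and a triple bond to N1, the positively charged centre, and N1 is bonded to N6, which carries one hydrogen and the negative charge. The alkene has a methylene end, C5, double-bonded to C8, and C8 bears a methyl group and a cyclopropyl group. Two bonds form: C3-C5 joins the two carbon ends, and N6-C8 joins the nitrogen end to the substituted alkene carbon. C3-N1 drops to a double bond, and C5-C8 drops to a single bond. The product is a neutral five-membered ring running N6, N1, C3, C5, C8, with one configuration drawn at C8.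

The level is B3LYP-D3(BJ)/def2-SVP throughout, and the kind of energy is electronic; the zero of every barrier is the separated molecules; the geometries are those optimised in the gas phase, and a solvent model enters by single-point energies on them. The barrier of this step is 4.9 kcal/mol in the gas phase, 6.5 kcal/mol in a conductor-like polarizable continuum model of toluene: the change of medium shifts the barrier by +1.6 kcal/mol. Across the 217 steps counted in this class, a median shift of +1.2 kcal/mol is found, and a span of +0.8 kcal/mol to +1.7 kcal/mol for eight of ten; this step is one of the counted; it lies within that span. As for a further step of this class, the class's rule gives that step's barrier in the conductor-like model of toluene as the one in the gas phase plus 1.2 kcal/mol; the margin that goes with the estimate is 0.5 kcal/mol (so far does the span reach from its median); such a margin leaves the continuum model's own error aside. Worked through for this step, 4.9 kcal/mol plus 1.2 kcal/mol equals 6.1 kcal/mol; computed in the conductor-like model of toluene, the barrier is 6.5 kcal/mol, and that leaves 0.4 kcal/mol, inside the margin; the barrier in the gas phase, left as it is, lies 1.6 kcal/mol from the value computed in the conductor-like model of toluene.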